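Which groups sit on the reacting atoms of `C[C:5](C)=[O+:1][O-:4].CCOC(=O)C1([SH:7])CC1>>CCOC(=O)C1([S:7][C:5](C)(C)[O:1][OH:4])CC1`? Two methyl groups sit on C5, and S7 stands on a ring carbon that also bears an ethyl ester group.

The step drawn here, read from left to right, is an addition of the S-H bond of a single thiol molecule across a carbonyl oxide, computed in the gas phase.

What is each molecule on the left? The carbonyl oxide is a chain of three heavy atoms beyond its methyl groups: C5 is double-bonded to O1, which carries a formal positive charge, and O1 is singly bonded to O4, which carries a formal negative charge. The thiol has a ring of three carbons. Its sulfur atom, S7, carries H7.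

What stands on the right? A single neutral molecule. S7 now links the ring carbon to C5, and C5 is bonded to S7 and O1 beside its methyl groups. O1 is singly bonded to O4, and O4 carries the former H7, which makes the end of the chain a hydroperoxide group.

Which bonds differ between the two sides? Two bonds form, C5-S7 and O4-H7, and S7-H7 breaks: H7 passes from S7 to O4. C5-O1 drops to a single bond.

Each reaction energy is taken between the separate, relaxed molecules of the two sides; one set of geometries, optimised at B3LYP-D3(BJ)/def2-SVP, serves both levels; electronic energies in the gas phase are used throughout. At B3LYP-D3(BJ)/def2-SVP this step's reaction energy is -43.6 kcal/mol; at B3LYP-D3(BJ)/def2-TZVP it is -37.9 kcal/mol: a shift of +5.7 kcal/mol. In this class, with 92 steps counted, the shift has its median at +6.0 kcal/mol; +5.2 kcal/mol to +7.4 kcal/mol holds eight of ten; among those counted, this step lies inside that span. For a further step in this class, add 6.0 kcal/mol to its reaction energy at B3LYP-D3(BJ)/def2-SVP to estimate the one at B3LYP-D3(BJ)/def2-TZVP, usually to within 1.4 kcal/mol, as far as that span reaches from the median; that margin is on the change of level alone. Applied to this step, the rule turns -43.6 kcal/mol into -37.6 kcal/mol (plus 6.0 kcal/mol); the value computed at B3LYP-D3(BJ)/def2-TZVP is -37.9 kcal/mol; the two values lie 0.3 kcal/mol apart, inside the margin; taken over unchanged, the value at B3LYP-D3(BJ)/def2-SVP would lie 5.7 kcal/mol from the one at B3LYP-D3(BJ)/def2-TZVP.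

How often such an estimate holds was counted on some computed cases of the class; for further cases it may hold less often.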